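Which groups stand around the reacting atoms? In `C[S@@:2](=[O:10])[C:4](C)(CCc1ccco1)[CH3:3]` the sulfur S2 carries a methyl group, the oxygen O10 and the carbon C4. C4 is quaternary: it bears S2, two methyl groups and a chain of two methylene groups that ends in a furan ring. One methyl carbon is labelled C3, and H3 is one of its hydrogens. The same molecule, labelled for the rival path, is `C[S@:2](=[O:10])[C:4](C)(C)[CH2:9]Cc1ccco1`. There the methylene carbon attached to C4 is labelled C9, and H9 is one of its hydrogens. The two drawings are mirror images, and either enantiomer can take either path.

Which hydrogen goes to the oxygen? The methyl groups on C4 offer one kind, the methylene C9 the other, and that is the fork. Taking a methyl hydrogen gives `C[S@@:2](=[O:10])[C:4](C)(CCc1ccco1)[CH3:3]>>C[S:2][OH:10].C[C:4](CCc1ccco1)=[CH2:3]`. Here H3-O10 forms, H3-C3 breaks, C4-S2 breaks, S2-O10 drops to a single bond, and C3-C4 rises to a double bond. Taking a methylene hydrogen gives `C[S@:2](=[O:10])[C:4](C)(C)[CH2:9]Cc1ccco1>>C[S:2][OH:10].C[C:4](C)=[CH:9]Cc1ccco1`. Here H9-O10 forms, H9-C9 breaks, C4-S2 breaks, S2-O10 drops to a single bond, and C9-C4 rises to a double bond. On each path one bond forms and two break.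

What comes apart at the end? Both paths release the same sulfenic acid, `CSO`. The alkenes differ. The methyl hydrogen path gives `C=C(C)CCc1ccco1`, a terminal alkene with two substituents on its double bond. The methylene hydrogen path gives `CC(C)=CCc1ccco1`, an alkene with three.

Which path should have the lower barrier? The forecaster reasoned that a methylene carbon-hydrogen bond should be somewhat weaker than a methyl one. It reasoned that the extra alkyl substituent on C9 should help the transition state in the way it helps the product. The forecaster expected a cost on the methylene route, where the chain bearing the furan ring would have to eclipse a methyl group on C4. The forecaster judged that the electronic gain would outweigh this penalty. The forecaster expected that the methylene hydrogen path would have the lower barrier. Energies are given in electronic energy at ωB97M-V/def2-TZVP//B3LYP-D3(BJ)/def2-SVP in the gas phase and a barrier is counted from the reactant at its lowest located minimum, unless something else is named. The blind forecast that the methylene hydrogen path would have the lower barrier does not hold: the barrier in electronic energy above the reactant at its lowest located minimum at ωB97M-V/def2-TZVP//B3LYP-D3(BJ)/def2-SVP in the gas phase on the methylene hydrogen path, 33.9 kcal/mol, and that on the methyl hydrogen path, 34.3 kcal/mol, are about the same.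

How wide is the gap between the two? The barrier in electronic energy above the reactant at its lowest located minimum at ωB97M-V/def2-TZVP//B3LYP-D3(BJ)/def2-SVP in the gas phase of the methyl hydrogen path and that of the methylene hydrogen path lie 0.4 kcal/mol apart, which counts as about the same. The methylene hydrogen path and the methyl hydrogen path lie too close to name a winner.

What do the two sides come to once the products stand apart? The reaction energy in electronic energy between the separate, relaxed molecules of the two sides at ωB97M-V/def2-TZVP//B3LYP-D3(BJ)/def2-SVP in the gas phase on the methylene hydrogen path, 17.1 kcal/mol, and that on the methyl hydrogen path, 17.8 kcal/mol, are about the same.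

What do the two transition states look like? By bond order is meant the Wiberg bond order in the IAO basis, by charge the IAO charge, at B3LYP-D3(BJ)/def2-SVP. The transition state is central in both paths. Now the hydrogen on its way to O10, taking the methyl group's H3 to begin with: H3-C3 and H3-O10 are about equally far along at the transition state of the methyl hydrogen path. For H9, the picture reads in the same terms: at the transition state of the methylene hydrogen path, H9-C9 and H9-O10 are about equally far along.

The atoms S2, O10 and C4 take part on both paths. The two paths are about the same in the mean share of their change in bond order that the three forming and breaking bonds have made, the charge on C4, the charge on S2, the charge on O10 and the synchronicity, all at the transition state.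

The carbon that gives up its hydrogen is a different atom on each path, and there the charges can be set side by side. The moving hydrogen and the methyl carbon carry a charge of 0.23 e on H3 at the transition state of the methyl hydrogen path and a charge of -0.43 e on C3. Their counterparts at the methylene carbon carry a charge of 0.23 e on H9 at the transition state of the methylene hydrogen path and a charge of -0.28 e on C9.

What of the method that supplied the geometries? The barrier in electronic energy above the reactant at its lowest located minimum at B3LYP-D3(BJ)/def2-SVP in the gas phase on the methylene hydrogen path, 22.9 kcal/mol, and that on the methyl hydrogen path, 23.2 kcal/mol, are about the same.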